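The forecaster could see the step as drawn, `[CH3:9][OH:8].C[C:4](Cc1ccccn1)=[O:6]>>[CH2:9]=[O:8].C[C@H:4](Cc1ccccn1)[OH:6]`, along with the bonds that change, the level and the medium. It could see none of the numbers of the calculation.

What can be read off the drawing? H9 passes from C9 to C4, and H8 passes from O8 to O6. C9 bears three hydrogens on the left and two on the right. C9-O8 rises to a double bond and C4-O6 drops to a single bond. C4 also carries a methyl group and a methylene group that leads on to the pyridine ring, and it is drawn with a defined configuration on the right. The step drawn here, read from left to right, is an uncatalysed transfer of two hydrogens from an alcohol to a carbonyl group. Partner A is `[CH3:9][OH:8]`, which bears H8, H9, O8 and C9, and partner B is `C[C:4](=[O:6])Cc1ccccn1`, which bears C4 and O6.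

What would somebody expect from the structures alone? The forecaster pictured the two hydrogens moving in one coupled event. The forecaster reasoned that the step would have no metal, acid or base to help it. It reasoned that the pyridine ring would stand too far from the reacting atoms to take part. The barrier should arise from stretching a strong carbon-hydrogen bond and forming a new one. It thought that bringing two molecules together would add to the cost in free energy. The forecaster reasoned that the products should lie above the reactants. That should push the transition state somewhat toward the product side. The forecaster expected H9-C4 to be a little shorter and H9-C9 a little longer than in a thermoneutral case. It expected H9 to stand close to midway and to lean toward C4. The forecaster concluded that the transition state would be central, because H9 should sit nearly symmetrically between the two carbons.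

Where do the two sides of the step lie? What follows is free energy (low modes after Grimme, 1 atm) at ωB97M-V/def2-TZVP on geometries from B3LYP-D3(BJ)/def2-SVP in the gas phase wherever nothing else is named, with each barrier counted from the separated molecules. The step comes with a 7.0 kcal/mol reaction energy in free energy (low modes after Grimme, 1 atm) between the separate, relaxed molecules of the two sides at ωB97M-V/def2-TZVP//B3LYP-D3(BJ)/def2-SVP in the gas phase.

How high is the pass between the two sides? The path runs in one stage, and its saddle point has a single imaginary frequency of 1482i cm-1. The calculation first gives a barrier in electronic energy above the separated molecules at B3LYP-D3(BJ)/def2-SVP in the gas phase that comes to 22.3 kcal/mol. Next comes a barrier in free energy (low modes after Grimme, 1 atm) above the separated molecules at ωB97M-V/def2-TZVP//B3LYP-D3(BJ)/def2-SVP in the gas phase that comes to 41.5 kcal/mol. The blind forecast of 46.0 kcal/mol for the barrier in free energy (low modes after Grimme, 1 atm) above the separated molecules at ωB97M-V/def2-TZVP//B3LYP-D3(BJ)/def2-SVP in the gas phase lies 4.5 kcal/mol over the calculated value.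

What makes up the electronic barrier? The 50.7 kcal/mol of electronic energy to distort partner A, the 18.9 kcal/mol of electronic energy to distort partner B and the electronic interaction energy of -47.3 kcal/mol between them add up to the barrier of 22.3 kcal/mol in electronic energy above the separated molecules at B3LYP-D3(BJ)/def2-SVP in the gas phase. The electronic distortion energy of partner B at B3LYP-D3(BJ)/def2-SVP in the gas phase, 18.9 kcal/mol, is smaller than that of partner A, 50.7 kcal/mol.

In which direction does charge move between the partners? The gap from the HOMO of partner B to the LUMO of partner A at B3LYP-D3(BJ)/def2-SVP, 8.2 eV, is larger than the gap from the HOMO of partner A to the LUMO of partner B at B3LYP-D3(BJ)/def2-SVP, 6.6 eV. By bond order is meant the Wiberg bond order in the IAO basis, by charge the IAO charge, at B3LYP-D3(BJ)/def2-SVP. Partner A has given up 0.19 e of charge at the transition state, and partner B has taken up 0.19 e of charge at the transition state. On C9 the calculation places -0.16 e on C9 at the reactant end of the path and then 0.01 e on C9 at the transition state. C4 shows 0.40 e on C4 at the reactant end of the path and then 0.28 e on C4 at the transition state.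

Where does H9 stand on its way between the two carbons? For the bond from H9 to C4 the calculation has an H9-C4 distance of 1.11 Å at the product end of the path and an H9-C4 distance of 1.34 Å at the transition state. The forecast of 1.38 Å for H9-C4 is 0.04 Å longer than the calculated value and counts as a hit. On the side of C9 the optimised structures have an H9-C9 distance of 1.11 Å at the reactant end of the path and an H9-C9 distance of 1.34 Å at the transition state. The forecast of 1.42 Å for H9-C9 is 0.08 Å longer than the calculated value and counts as a hit.

And where does H8 stand between the two oxygens? On O8 it shows an O8-H8 distance of 0.97 Å at the reactant end of the path and an O8-H8 distance of 1.21 Å at the transition state. On O6 it shows an H8-O6 distance of 1.17 Å and an H8-O6 distance of 0.97 Å at the product end of the path. O8-H8 makes up 31% of the stretching of the four forming and breaking bonds in the imaginary mode, and H8-O6 makes up 29% of the stretching of the four forming and breaking bonds in the imaginary mode. H9-C4 makes up 21% of the stretching of the four forming and breaking bonds in the imaginary mode, and H9-C9 makes up 19% of the stretching of the four forming and breaking bonds in the imaginary mode.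

How far has each bond come at the transition state? The bond order of H9-C4 at the transition state, 0.45, and that of H8-O6, 0.46, are about the same, and the bond order of H9-C9 at the transition state, 0.47, is larger than that of O8-H8, 0.41. The two carbon-oxygen bonds show C9-O8 with a bond order of 1.34 at the transition state and C4-O6 with a bond order of 1.28. H9-C4 stands at 49% of its change in bond order, and H9-C9 stands at 50% of its change in bond order. H8-O6 stands at 54% of its change in bond order, and O8-H8 stands at 54% of its change in bond order. H9-C9 and H9-C4 are about equally far along at the transition state, and at the transition state, H8-O6 and O8-H8 are about equally far along. Along the path H8-O6 and H9-C4 change together. The four forming and breaking bonds have made 52% of their change in bond order on average at the transition state. The blind forecast that the transition state would be central holds: this is a central transition state.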